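Read from left to right, the structures are `C[N:5]1[C:7](=[O:10])[C:3](=[O:9])[CH:1]=[C:4]1c1ccc(Br)cc1>>C/[N:5]=[C:4](\c1ccc(Br)cc1)[CH:1]=[C:3]=[O:9].[C-:7]#[O+:10]`.

As drawn, from left to right, this step is a loss of carbon monoxide from a pyrrole-2,3-dione to an imidoylketene.

What sits on and next to the reacting atoms? The reactant is a five-membered ring of one nitrogen and four carbons. N5 carries a methyl group, and its ring neighbour C4 carries a para-bromophenyl group. C4 is double-bonded to C1, and C1 carries one hydrogen. C3 and C7 are adjacent carbonyl carbons, with O9 on C3 and O10 on C7. C7 closes the ring by its bond to N5.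

Which bonds must go? Two bonds break, N5-C7 and C7-C3. Both end at C7, so C7 leaves the ring with O10 as its one remaining partner. The ring opens, and these two atoms form a separate molecule, carbon monoxide. Its bond between C7 and O10 is drawn triple, with a negative formal charge on C7 and a positive one on O10.

What becomes of the atoms that remain? They form an open chain running from N5 through C4 and C1 to C3 and O9. N5-C4 rises to a double bond, C1-C4 drops to a single bond, and C3-C1 rises to a double bond. The chain thus holds two new units: an imine at N5 and C4, and a ketene at C1, C3 and O9. N5 bears its methyl group, C4 bears the para-bromophenyl group, and C1 bears its hydrogen. C3 has two double bonds, one to C1 and one to O9.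

Gas phase, electronic energies, barriers from the reactant at its lowest located minimum; the geometries come from B3LYP-D3(BJ)/def2-SVP. From B3LYP-D3(BJ)/def2-SVP to B3LYP-D3(BJ)/def2-TZVP this step's barrier goes from 45.2 kcal/mol to 40.5 kcal/mol: by -4.7 kcal/mol. Eight of ten of the 84 steps of its class computed alike show a move between -5.8 kcal/mol and -4.6 kcal/mol, with a median of -4.9 kcal/mol: this step lies inside that span. What to allow for on a next step of this class computed alike: 0.9 kcal/mol around the barrier at B3LYP-D3(BJ)/def2-SVP with the class's median added, as in eight of ten or more of these steps. For this step too the sum came within the allowance: 40.3 kcal/mol, 0.2 kcal/mol from its barrier at B3LYP-D3(BJ)/def2-TZVP.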